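Look at the chain in `C/[N:2]=[C:1](C)/[N:6]=[C:4](/N)[NH:3]N` with me and see what hangs on each reacting atom. N2 carries a methyl group and is drawn with a double bond to C1. C1 carries a second methyl group and is joined to N6. N6 is drawn with a double bond to C4. C4 carries an amino group and also N3, and N3 bears one hydrogen and a further amino group. Now the product, `C[N:2](/[C:1](C)=[N:6]\[C-:4]=[NH2+])[NH:3]N`. Here N3 sits on N2, and C4 is drawn with a negative formal charge next to a positively charged nitrogen. What must happen to get there? N3-N2 forms and N3-C4 breaks. The reacting atoms N2, C1, N6, C4 and N3 make up a ring of five atoms at the transition state.

What would you expect from the structures alone? A forecaster who saw no numbers pictured N3 leaving C4 as an electrophilic fragment that the lone pair on N2 would then capture. It reasoned that this departure should come first, since the leaving would create the character that N2 intercepts. The forecaster argued that the carbon-nitrogen bond being cut is strong and that the charge-separated product should be costly, so the barrier was expected to be very high. The forecaster reasoned that the transition state should therefore sit late. The forecaster pictured both changes inside one passage over one transition state, and it expected no resting place on the way.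

Before we walk the path, two conventions. On energies, what follows is electronic energy at B3LYP-D3(BJ)/def2-SVP in the gas phase wherever nothing else is named, with each barrier counted from the minimum at the reactant end of the path. On bonds, bond orders are Wiberg bond orders in the IAO basis.

Now walk from the reactant end and stop at the top of the profile, watching the two bonds that N3 makes. The calculation finds that 33% into the stretch of the path in which the bonds change, the electronic energy at B3LYP-D3(BJ)/def2-SVP in the gas phase stands at 84.3 kcal/mol above the minimum at the reactant end of the path; N3-N2 is 1.69 Å long (bond order 0.70), N3-C4 is 1.54 Å long (0.90). On the sequence of the two bonds: the blind forecast that N3-C4 would change before N3-N2 along the path does not hold: along the path N3-N2 changes before N3-C4. And where does the top stand among the bond changes? On the position: the forecast that the transition state would be late does not hold: judged by how far the bond changes have come, the transition state is central.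

How high is the climb? The calculation gives a barrier of 84.3 kcal/mol in electronic energy above the minimum at the reactant end of the path at B3LYP-D3(BJ)/def2-SVP in the gas phase. A second treatment on the same geometries gives a barrier of 85.3 kcal/mol in electronic energy above the minimum at the reactant end of the path at ωB97M-V/def2-TZVP//B3LYP-D3(BJ)/def2-SVP in the gas phase. On the height: the blind forecast of 62.0 kcal/mol for the barrier in electronic energy above the minimum at the reactant end of the path at B3LYP-D3(BJ)/def2-SVP in the gas phase came out 22.3 kcal/mol too low.

Go on past the top toward the product end, and keep your eye on the distance between N3 and C4 and on the energy. In the calculation, 98% into the stretch of the path in which the bonds change, the electronic energy at B3LYP-D3(BJ)/def2-SVP in the gas phase stands at 67.6 kcal/mol above the minimum at the reactant end of the path; N3-N2 is 1.39 Å long (bond order 1.01), N3-C4 is 2.31 Å long (0.16). Is there any pause between the two stops? On the shape of the path: the blind forecast that the path would run in one stage holds: the path has a single stage.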